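What could a forecaster know here? Only the drawing: `CC(N)([C:6](N)=[O:8])[CH:4](C)[CH2:9][OH:2]>>CC1(N)[C:6](N)([OH:8])[CH:4]1C.[O:2]=[CH2:9]`. On the left stands a single molecule. C9 carries the hydroxyl oxygen O2 with its hydrogen H2, C4 carries C9 and a methyl group, and a carbon with a methyl and an amino group links C4 to the amide carbon C6, which holds O8 and a second amino group. On the right, a three-membered ring carries a hydroxyl and an amino group on one carbon, and formaldehyde has split off. The bonds C4-C6 and O8-H2 form; C4-C9 and O2-H2 break. C9-O2 rises to a double bond and C6-O8 drops to a single bond. No energy, no length and no charge could be seen from this.

The forecaster pictured H2 passing from O2 to O8 within a ring of six atoms while C9 and O2 left as formaldehyde. It reasoned that the new carbon-carbon bond closed a three-membered ring, so the step should be markedly uphill. That alone should push the transition state toward the product side. The forecaster judged C6 a poor electrophile because the amino group stabilised the amide carbonyl. The cyclic relay of the proton should keep the barrier from being worse still. From all this the forecaster expected a high barrier and a late transition state. It expected C4-C9 to be substantially stretched there. It expected H2 close to O8 but short of a normal hydroxyl distance.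

What has to be known first? Two energies: the cost of the whole step and the height of the climb. The level is B3LYP-D3(BJ)/def2-SVP in the gas phase and the energies are given in electronic energy, unless something else is named; a barrier is counted from the minimum at the reactant end of the path. The whole step carries a reaction energy of 50.6 kcal/mol in electronic energy between the minima at the two ends of the path at B3LYP-D3(BJ)/def2-SVP in the gas phase. One figure for the climb is a 69.5 kcal/mol barrier in electronic energy above the minimum at the reactant end of the path at ωB97M-V/def2-TZVP//B3LYP-D3(BJ)/def2-SVP in the gas phase. A second is a 67.8 kcal/mol barrier in electronic energy above the minimum at the reactant end of the path at M06-2X/def2-TZVP//B3LYP-D3(BJ)/def2-SVP in the gas phase. The third is a 64.3 kcal/mol barrier in electronic energy above the minimum at the reactant end of the path at B3LYP-D3(BJ)/def2-SVP in the gas phase. The blind forecast of 58.0 kcal/mol for the barrier in electronic energy above the minimum at the reactant end of the path at B3LYP-D3(BJ)/def2-SVP in the gas phase lies 6.3 kcal/mol under the calculated value.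

Is the saddle point a true one, and what does it look like? The optimised structure has a single imaginary frequency of 364i cm-1. Take the breaking carbon-carbon bond, which shows a C4-C9 distance of 1.54 Å at the reactant end of the path and a C4-C9 distance of 2.34 Å at the transition state. The forecast of 2.10 Å for C4-C9 is 0.24 Å shorter than the calculated value. Now the new bond to the proton, with an O8-H2 distance of 0.97 Å at the product end of the path and an O8-H2 distance of 1.02 Å at the transition state. The forecast of 1.20 Å for O8-H2 is 0.18 Å longer than the calculated value. The bond that the proton leaves has an O2-H2 distance of 0.97 Å at the reactant end of the path and an O2-H2 distance of 1.51 Å at the transition state. The new ring bond has a C4-C6 distance of 1.52 Å at the product end of the path and a C4-C6 distance of 1.94 Å at the transition state.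

Which bonds carry the motion across the saddle point? Of the stretching of the four forming and breaking bonds in the imaginary mode, C4-C6 makes up 46%. Of the stretching of the four forming and breaking bonds in the imaginary mode, O2-H2 makes up 35%.

Lengths alone leave open how far each bond has come, and that needs bond orders and charges. The charges are IAO charges and the bond orders are of Wiberg's kind, in the IAO basis. One end of the breaking bond carries a charge of -0.11 e on C4 at the reactant end of the path, then a charge of -0.23 e on C4 at the transition state. The other end carries a charge of -0.03 e on C9 at the reactant end of the path, then a charge of 0.09 e on C9 at the transition state. The hydrogen in transit sits between O8-H2 with a bond order of 0.67 and O2-H2 with a bond order of 0.18. The carbon frame has C4-C6 with a bond order of 0.44 and C4-C9 with a bond order of 0.31. The two carbon-oxygen bonds have C9-O2 with a bond order of 1.58 and C6-O8 with a bond order of 1.16. Measured against their full change, C4-C6 stands at 48% of its change in bond order, and O8-H2 stands at 82% of its change in bond order. For the two breaking bonds, C4-C9 stands at 68% of its change in bond order, and O2-H2 stands at 83% of its change in bond order. On average the four forming and breaking bonds stand at 70% of their change in bond order. The step has a synchronicity of 0.88 at the transition state. As for where the saddle point lies on the path, the blind forecast that the transition state would be late holds: this is a late transition state.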